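`[CH2:5]=[S+:2][O-:1].C[C:3]#[C:8]c1ncco1`

I start with the ring of five atoms in which the bonds change: O1, S2 and C5 on one partner, C3 and C8 on the other. I write the reaction down so that I can read every atom off it: `[CH2:5]=[S+:2][O-:1].C[C:3]#[C:8]c1ncco1>>C[C:3]1=[C:8](c2ncco2)[O:1][S:2][CH2:5]1`. The step drawn here, read from left to right, is a 1,3-dipolar cycloaddition of a sulfine (a thiocarbonyl oxide) to an alkyne.

I take the left partner, `[CH2:5]=[S+:2][O-:1]`. C5 is a methylene end, drawn double to S2. S2 carries the formal plus charge and is joined to O1. O1 carries the formal minus charge. So C5, S2 and O1 form a chain, with a carbon at one end and an oxygen at the other.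

Now the right partner, `C[C:3]#[C:8]c1ncco1`. C3 and C8 are the two alkyne carbons. C3 bears the methyl group. C8 bears the oxazole ring, through the ring carbon between its nitrogen and its oxygen.

The product, `C[C:3]1=[C:8](c2ncco2)[O:1][S:2][CH2:5]1`, tells me what has to happen. Two bonds form: C5-C3 and O1-C8. C5-S2 drops to a single bond. C3-C8 is drawn triple on the left and double on the right. The new ring holds O1, S2, C5, C3 and C8, and the formal charges on S2 and O1 are gone.

I fix my terms now. The level is B3LYP-D3(BJ)/def2-SVP in the gas phase and the energies are given in electronic energy, unless something else is named; a barrier is counted from the complex of the two partners. By bond order is meant the Wiberg bond order in the IAO basis.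

I walk along the path from the reactant end. Where does the transition state lie? The transition state comes at 26% of the stretch of the path in which the bonds change. Judged by how far the bond changes have come, the transition state is early. The bonds to read at that point are C5-C3 and O1-C8. 26% into the stretch of the path in which the bonds change, the electronic energy at B3LYP-D3(BJ)/def2-SVP in the gas phase stands at 18.7 kcal/mol above the complex of the two partners; C5-C3 is 2.03 Å long (bond order 0.44), O1-C8 is 2.60 Å long (0.17). The climb comes out as a barrier in electronic energy above the complex of the two partners at B3LYP-D3(BJ)/def2-SVP in the gas phase that comes to 18.7 kcal/mol. Beside it stands a barrier in electronic energy above the complex of the two partners at ωB97M-V/def2-TZVP//B3LYP-D3(BJ)/def2-SVP in the gas phase that comes to 27.7 kcal/mol.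

I take the two new bonds one at a time. Which of them has come further at the transition state? C5-C3 is further along than O1-C8 at the transition state. Do C5-C3 and O1-C8 change together or one after the other? Along the path C5-C3 changes before O1-C8. At which place in the stretch is each of them half changed? C5-C3 is half changed at 28% of the stretch of the path in which the bonds change, and O1-C8 is half changed at 67% of that stretch. Along the path the bonds change in one stage.

I go on along the path. The atoms to watch now are O1 and C8. 75% into the stretch of the path in which the bonds change, the electronic energy at B3LYP-D3(BJ)/def2-SVP in the gas phase stands at 7.8 kcal/mol below the complex of the two partners; C5-C3 is 1.55 Å long (bond order 0.95), O1-C8 is 1.91 Å long (0.65). At 75% of that stretch the path is not yet at its end: the energy there lies 49.8 kcal/mol above the minimum at the product end of the path. The calculation gives a reaction energy in electronic energy between the minima at the two ends of the path at B3LYP-D3(BJ)/def2-SVP in the gas phase that comes to -57.6 kcal/mol. A basis as small as def2-SVP describes oxidised sulfur poorly. B3LYP-D3(BJ)/def2-SVP puts this step's reaction energy too low: on the same geometries ωB97M-V/def2-TZVP gives -47.5 kcal/mol.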